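Look at the two molecules as drawn, before any energy comes in. The diene is `Cl[c:1]1o[cH:9][cH:8][cH:6]1`: a furan ring with chlorine on C1, right next to the ring oxygen, and a hydrogen on C9, the other carbon beside that oxygen. The dienophile is `COC(=O)[C:2](F)=[CH2:4]`: C2 carries both the fluorine and the methyl ester group, and C4 is a methylene end.

Which bonds can form? C1 and C9 are the ends of the diene. C2 and C4 are the ends of the dienophile. That leaves you two pairings. Join C1 to C4 and C9 to C2, and you are on a meta path. Join C1 to C2 and C9 to C4, and you are on an ortho path. Each pairing goes by two names, endo and exo, and you have four paths: endo meta, exo meta, exo ortho and endo ortho. On all four, two bonds form and the reacting atoms form a ring of six atoms at the transition state. C6-C8 rises to a double bond, while C1-C6 drops to a single bond, C8-C9 drops to a single bond and C2-C4 drops to a single bond.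

What might you guess from the structures alone? The forecaster reasoned that the chlorine on C1 would donate weakly into the ring. It reasoned that this donation and the ring oxygen would make C9 the most nucleophilic carbon of the diene. The forecaster thought that the ester group and the fluorine would pull electron density away and that C4 would be the most electrophilic site. The pairing of C9 with C4 should then be the best match, and the meta paths should lack it. The forecaster reasoned that the ester carbonyl would interact with the furan in the endo arrangement, and endo should sit slightly below exo for each pairing. The forecaster expected that the barriers would rise from endo ortho to exo ortho, then to endo meta, then to exo meta.

The level is ωB97M-V/def2-TZVP//B3LYP-D3(BJ)/def2-SVP in the gas phase and the energies are given in electronic energy, unless something else is named; a barrier is counted from the separated molecules. As for the four barriers, the blind forecast that the barriers would rise in the order the endo ortho path, the exo ortho path, the endo meta path and the exo meta path stays open: the calculation does not settle it: in rising order of the barrier in electronic energy above the separated molecules at ωB97M-V/def2-TZVP//B3LYP-D3(BJ)/def2-SVP in the gas phase: the endo ortho path, 19.6 kcal/mol, and the exo ortho path, 19.6 kcal/mol, and the endo meta path, 19.7 kcal/mol, and the exo meta path, 19.7 kcal/mol, about the same. The four paths show a range of 0.1 kcal/mol between the lowest and the highest value of the barrier in electronic energy above the separated molecules at ωB97M-V/def2-TZVP//B3LYP-D3(BJ)/def2-SVP in the gas phase in the series.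

What about the two ortho paths on their own? The barrier in electronic energy above the separated molecules at ωB97M-V/def2-TZVP//B3LYP-D3(BJ)/def2-SVP in the gas phase of the endo ortho path and that of the exo ortho path lie 0.0 kcal/mol apart, which counts as about the same. For this pair, the endo ortho path and the exo ortho path lie too close to name a winner.

How far have the bonds come at the transition states? For that question, by bond order is meant the Wiberg bond order in the IAO basis, at B3LYP-D3(BJ)/def2-SVP. The transition state is central in all four paths.

Take the endo meta path: C9-C2 at the transition state of the endo meta path, 2.26 Å, is longer than C1-C4, 1.99 Å, and the two forming bonds have made 44% of their change in bond order on average at the transition state of the endo meta path. Turn to the exo meta path: C9-C2 at the transition state of the exo meta path, 2.32 Å, is longer than C1-C4, 1.98 Å, and the two forming bonds have made 43% of their change in bond order on average at the transition state of the exo meta path.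

Now the exo ortho path, where C1-C2 at the transition state of the exo ortho path, 2.42 Å, is longer than C9-C4, 1.93 Å. There at the transition state of the exo ortho path, C9-C4 is further along than C1-C2, and the two forming bonds have made 42% of their change in bond order on average at the transition state of the exo ortho path. On the endo ortho path, C9-C4 at the transition state of the endo ortho path, 1.95 Å, is shorter than C1-C2, 2.35 Å. Here at the transition state of the endo ortho path, C9-C4 is further along than C1-C2, and the two forming bonds have made 43% of their change in bond order on average at the transition state of the endo ortho path.

And how do the four compare in synchronicity? Set side by side, in rising order of the synchronicity at the transition state: the exo ortho path, 0.67, and the endo ortho path, 0.70, about the same; the exo meta path, 0.77, and the endo meta path, 0.80, about the same.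

Now the products. In rising order of the reaction energy in electronic energy between the separate, relaxed molecules of the two sides at ωB97M-V/def2-TZVP//B3LYP-D3(BJ)/def2-SVP in the gas phase: the endo meta path, -17.0 kcal/mol, and the exo meta path, -17.0 kcal/mol, about the same; the exo ortho path, -15.9 kcal/mol, and the endo ortho path, -15.5 kcal/mol, about the same.

The geometry calculation has barriers of its own. The endo meta path has a barrier on the endo meta path of 16.1 kcal/mol in electronic energy above the separated molecules at B3LYP-D3(BJ)/def2-SVP in the gas phase. The exo meta path has a barrier on the exo meta path of 15.6 kcal/mol in electronic energy above the separated molecules at B3LYP-D3(BJ)/def2-SVP in the gas phase. The exo ortho path has a barrier on the exo ortho path of 14.4 kcal/mol in electronic energy above the separated molecules at B3LYP-D3(BJ)/def2-SVP in the gas phase. The endo ortho path has a barrier on the endo ortho path of 15.4 kcal/mol in electronic energy above the separated molecules at B3LYP-D3(BJ)/def2-SVP in the gas phase.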